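The starting material `C=[C:6]1[C:1](=O)[NH:5][C:4]1=C` is a four-membered lactam ring: C1 carries the ring's oxygen, N5 sits between C1 and C4, and C6 closes the ring between C4 and C1. Both C4 and C6 carry a methylene group outside the ring. The products are `C=[C:6]=[C:1]=O` and `C=[C:4]=[NH:5]`, so the ring is split across. C4-C6 breaks and N5-C1 breaks. C1-C6 rises to a double bond, and N5-C4 rises to a double bond as well. One fragment keeps C6, C1 and the oxygen; the other keeps C4 and N5. The four reacting atoms form a ring of four at the transition state.

How high is the climb for such a split, and what can be said about it before this molecule itself is put through a calculation? One way is to look at related reactions.

What makes these reactions one class: C4-C6 and N5-C1 break, and C1-C6 and N5-C4 change their bond order; one reactant molecule; the RGD1 data set, computed anew at B3LYP-D3(BJ)/def2-SVP. Nothing else is shared by rule. The numbers of the class are counted over the 40 reactions of this class from the RGD1 data set that we have computed anew, each with a path of our own that joins its two ends.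

For the energies, barriers are counted from the minimum at the reactant end of the path; unless something else is named they are given in electronic energy, in the gas phase, at ωB97M-V/def2-TZVP//B3LYP-D3(BJ)/def2-SVP.

How close does such a card come when it is tried on its own entries? The test gives a mean absolute error of 11.5 kcal/mol for the card's own estimate of the barrier in electronic energy (the median of the other members), each member left out in turn.

Where does the class sit? Its anchor is a median barrier of the class of 51.0 kcal/mol in electronic energy above the minimum at the reactant end of the path. Toward the easy end stands a 10th-percentile barrier of the class of 37.8 kcal/mol. The split itself costs energy across the set, with a median reaction energy of the class of 22.0 kcal/mol in electronic energy.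

What does that give for our lactam? Here the class card's estimate of 50.1 kcal/mol for the barrier in electronic energy above the minimum at the reactant end of the path at ωB97M-V/def2-TZVP//B3LYP-D3(BJ)/def2-SVP in the gas phase, made without this reaction, came out 30.4 kcal/mol too low.

The molecule's own path has an 80.5 kcal/mol barrier in electronic energy above the minimum at the reactant end of the path at ωB97M-V/def2-TZVP//B3LYP-D3(BJ)/def2-SVP in the gas phase. The two cumulene fragments come out with a reaction energy of 56.2 kcal/mol in electronic energy between the minima at the two ends of the path at ωB97M-V/def2-TZVP//B3LYP-D3(BJ)/def2-SVP in the gas phase. As for where the top lies along the path, the saddle point is central.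

Now the geometry. How far apart are the two breaking bonds at the top of the climb, and do they go evenly? The class spreads widely for the bond to nitrogen, with a 10th-percentile N5-C1 length of 1.61 Å at the transition states of the class and a 90th-percentile N5-C1 length of 2.51 Å. For the carbon-carbon bond the long end is a 90th-percentile C4-C6 length of 2.57 Å.

For the carbon-carbon bond of this lactam, the class card's estimate of 1.85 Å for C4-C6 at the transition state, made without this reaction, came out 0.70 Å too short. For the amide bond, the class card's estimate of 2.26 Å for N5-C1 at the transition state, made without this reaction, came out 0.67 Å too long.

The optimised saddle point itself has lengths of 2.55 Å for C4-C6 and 1.59 Å for N5-C1 at the transition state.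

Which of the two bonds has come further? To put that in terms of bond order, by bond order is meant the Wiberg bond order in the IAO basis, at B3LYP-D3(BJ)/def2-SVP. On that count, at the transition state, N5-C1 is less advanced than C4-C6.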